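Which bonds change in `CCO[C:7]([CH-:4][N+:3]#[C:5]C)=[C:1](C)[CH3:8]>>CCO/[C:7](=[CH:4]/[N:3]=[CH:5]/C)[C:1](C)=[CH2:8]`, and where does the barrier of this step stand among the steps of its class?

H8-C5 has to be made and H8-C8 has to be broken. As drawn, from left to right, this step is a [1,6] shift of hydrogen from a methyl group, cis to the dipole on the far carbon of the vinyl group, to the nitrile carbon of a C-vinyl nitrile ylide, giving a 2-azatriene. The reactant `C[C:5]#[N+:3][CH-:4][C:7](OCC)=[C:1](C)[CH3:8]` carries a formal positive charge on N3 and a formal negative charge on C4. N3 is triply bonded to C5, and C4 is joined to N3 and to C7. C5 bears a methyl group, C4 bears one hydrogen, and C7 bears an ethoxy group and a double bond to C1. C1 bears two methyl groups, and one of them is C8, the source of H8. In the product `[CH2:8]=[C:1](C)/[C:7](=[CH:4]\[N:3]=[CH:5]\C)OCC` the formal charges are gone. C5 now bears the former H8 and its methyl group and is doubly bonded to N3. C8 is a methylene end, and C8-C1 rises to a double bond. C7-C4 rises to a double bond, and C1-C7 drops to a single bond.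

Gas phase, electronic energies, barriers from the reactant at its lowest located minimum; the geometries come from B3LYP-D3(BJ)/def2-SVP. From M06-2X/def2-TZVP to ωB97M-V/def2-TZVP this step's barrier goes from 19.1 kcal/mol to 18.2 kcal/mol: by -0.9 kcal/mol. The moves of 166 steps computed alike in its class have the median -1.0 kcal/mol; the middle eight tenths reach from -1.5 kcal/mol to -0.7 kcal/mol: this step lies inside that span. On a next step computed alike the M06-2X/def2-TZVP barrier and the class's median together estimate the barrier that ωB97M-V/def2-TZVP would give, allowance 0.5 kcal/mol: in eight of ten cases or more a counted step stayed within the allowance. With no median added, this step's two barriers, 19.1 kcal/mol and 18.2 kcal/mol, are 0.9 kcal/mol apart; the sum with the median, 18.1 kcal/mol, is 0.1 kcal/mol off, within the allowance. This step is not among the 166 steps counted.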